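A: Start with the drawn ring and its groups: `O=[C:9]1[CH:2]=[C:3](c2ccccc2F)[C@H:5]1F>>O=[C:9]=[CH:2]/[C:3](c1ccccc1F)=[CH:5]/F`. The ring on the left has four carbons. C9 carries the carbonyl oxygen. C5 carries a fluorine and a hydrogen, and it is a stereocentre as drawn. C3 carries the fluorophenyl group, whose ring fluorine stands on the carbon next to the point of attachment. C2 carries one hydrogen.

B: What is joined to what in that ring?

A: C9 is bonded to C2 and C5, C3 is bonded to C2 and C5, and the ring double bond lies between C2 and C3.

B: And on the right of the arrow?

A: The ring is gone. C9 now carries two double bonds, one to oxygen and one to C2. C3 and C5 share a double bond, with the fluorine still on C5 and the fluorophenyl group still on C3.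

B: Then give me the list of changes as drawn.

A: C9-C5 breaks, C9-C2 rises to a double bond, C3-C5 rises to a double bond, and C2-C3 drops to a single bond.

A: As drawn, from left to right, this step is an electrocyclic ring opening of a cyclobutenone to a vinylketene.

B: What would one look for from the structures alone?

A: The forecaster reasoned that the electrons would move in a closed loop of four centres. It pictured C9 and C5 turning in a conrotatory sense. It reasoned that C9-C5 would lengthen during that turn. From that loop the forecaster expected one continuous stage over a single saddle.

B: And the position of that saddle?

A: The forecaster argued that opening the four-membered ring should make the step strongly exothermic. It thought the fluorophenyl group should add to that drive through conjugation in the open chain. With so strong a drive the transition state should come early.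

B: What would set the height?

A: The forecaster reasoned that C9-C5 would still need to be largely broken at the top. It thought the fluorine on C5 would turn outward and ease the rotation with its lone pairs. That should take something off the barrier.

B: Then let us walk the path. What do we need to fix for the numbers?

A: What follows is electronic energy at B3LYP-D3(BJ)/def2-SVP in the gas phase wherever nothing else is named, with each barrier counted from the minimum at the reactant end of the path. By bond order is meant the Wiberg bond order in the IAO basis.

B: What is there to look at on the climb?

A: The breaking bond is the one to watch. Take C9-C5 on the way up: 25% into the stretch of the path in which the bonds change, the electronic energy at B3LYP-D3(BJ)/def2-SVP in the gas phase stands at 13.1 kcal/mol above the minimum at the reactant end of the path; C9-C5 is 1.75 Å long (bond order 0.77).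

B: Where does the transition state lie?

A: The transition state lies at 60% of the stretch of the path in which the bonds change. The bond to read there is C9-C5 again: 60% into the stretch of the path in which the bonds change, the electronic energy at B3LYP-D3(BJ)/def2-SVP in the gas phase stands at 23.5 kcal/mol above the minimum at the reactant end of the path; C9-C5 is 2.11 Å long (bond order 0.39). At 60% of that stretch the path is not yet at its end: the energy there lies 20.8 kcal/mol above the minimum at the product end of the path. The step has a reaction energy in electronic energy between the minima at the two ends of the path at B3LYP-D3(BJ)/def2-SVP in the gas phase that comes to 2.7 kcal/mol. At this level the step is slightly uphill, so the forecast that it would be strongly exothermic does not hold.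

B: How high is the climb, counted as a barrier?

A: The climb comes out as a 23.5 kcal/mol barrier in electronic energy above the minimum at the reactant end of the path at B3LYP-D3(BJ)/def2-SVP in the gas phase. Beside it stands a 27.7 kcal/mol barrier in electronic energy above the minimum at the reactant end of the path at ωB97M-V/def2-TZVP//B3LYP-D3(BJ)/def2-SVP in the gas phase.

B: Set the height against the forecast.

A: On the height, the blind forecast of 25.0 kcal/mol for the barrier in electronic energy above the minimum at the reactant end of the path at B3LYP-D3(BJ)/def2-SVP in the gas phase lies 1.5 kcal/mol over the calculated value and counts as a hit.

B: The place of the saddle?

A: The blind forecast that the transition state would be early does not hold: judged by how far the bond changes have come, the transition state is central.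

B: And the shape of the path?

A: The forecast that the path would run in one stage holds: along the path the bonds change in one stage.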